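Question: for the addition of `CC(=O)O` to `N#CON`, giving `CC(O)(ON)OC#N`, what did a forecast made from the structures alone say about the barrier and the transition state, and what does the calculation give?

The forecaster could see the two reactants, the product and the list of changing bonds. It could see no energy, no length and no bond order. The labelled reaction is `C[C:3](O)=[O:5].N#[C:6][O:2]N>>C[C:3](O)([O:5][C:6]#N)[O:2]N`. In the reactants C3 is the carbonyl carbon of the acid and carries a methyl group, a hydroxyl group and the doubly bonded O5. In the other reactant C6 is the carbon of a cyano group and is bonded to O2, and O2 carries an amino group. Between reactants and product, C3-O2 forms, O5-C6 forms and O2-C6 breaks. C3-O5 drops to a single bond. The four reacting atoms make a ring of four atoms at the transition state.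

The forecaster reasoned that a ring of four atoms would force the angles at C3 and C6 away from the values they would otherwise take. It reasoned that the carbonyl pi bond would have to be given up before the new sigma bonds could pay for it. The forecaster thought that C6 should take up the incoming O5 readily, and that O2 should be a reasonable leaving atom. The forecaster argued that the hydroxyl group would deactivate C3 toward O2, so the climb was expected to be high. The forecaster judged that the product would gain little over the reactants, and that this should put the transition state in the middle of the change. At that point it expected O2-C6 to be clearly stretched, and it expected C3-O2 to be still long.

Now the geometry. The saddle point shows lengths of 1.87 Å for C3-O2 and 1.52 Å for O5-C6 and 1.56 Å for O2-C6 at the transition state. For the electronic picture, charges are IAO charges and bond orders are Wiberg bond orders in the IAO basis, at B3LYP-D3(BJ)/def2-SVP on the data set's geometries. The calculation gives C3-O2 with a bond order of 0.38 at the transition state, O5-C6 with a bond order of 0.69 and O2-C6 with a bond order of 0.66. The former carbonyl bond appears as C3-O5 with a bond order of 1.15. On the shares of change: C3-O2 has made 39% of its change in bond order, O5-C6 has made 58% of its change in bond order, and O2-C6 has made 42% of its change in bond order. For the two forming bonds, O5-C6 is further along than C3-O2 at the transition state. Over all three, on average the three forming and breaking bonds stand at 47% of their change in bond order at the transition state.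

Now the energies, for which a convention is needed: barriers are counted from the separate reactants, each as the data set optimised it on its own; unless something else is named they are given in electronic energy, in the gas phase, at B3LYP-D3/TZVP. The energies are the RGD1 data set's own, at B3LYP-D3/TZVP; the set assigned the saddle point to this reaction with a trained classifier and reports no path followed from it at a DFT level; bond orders and charges are ours, at B3LYP-D3(BJ)/def2-SVP on the data set's geometries. The calculation gives a barrier in electronic energy at B3LYP-D3/TZVP in the gas phase (above the separate reactants, each as the data set optimised it on its own) that comes to 45.4 kcal/mol. Between the two sides it gives a reaction energy in electronic energy at B3LYP-D3/TZVP in the gas phase (between the molecules of the two sides, each as the data set optimised it on its own) that comes to -1.3 kcal/mol. For the back reaction it gives a reverse barrier of 46.7 kcal/mol in electronic energy at B3LYP-D3/TZVP in the gas phase (above the product as the data set optimised it on its own).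

The verdicts come item by item. On the barrier: the blind forecast of 38.0 kcal/mol for the barrier in electronic energy at B3LYP-D3/TZVP in the gas phase (above the separate reactants, each as the data set optimised it on its own) was 7.4 kcal/mol too low. On the position of the transition state: the blind forecast that the transition state would be central holds: the transition state is central. On the forming bond at C3: the blind forecast of 1.95 Å for C3-O2 at the transition state was 0.08 Å too long, which counts as a hit. On the breaking bond: the forecast of 1.85 Å for O2-C6 was 0.29 Å too long.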